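The phenyl member: `C[CH:8]=[N+:4]=[N-:2].CN(c1ccccc1)[C:9]#[N:3]>>CN(c1ccccc1)[C:9]1=[N:3][N:2]=[N:4][C@H:8]1C`

The ethyl member: `C[CH:8]=[N+:4]=[N-:2].CCN(C)[C:9]#[N:3]>>CCN(C)[C:9]1=[N:3][N:2]=[N:4][C@H:8]1C`

The two reactions shown share their class: either one, taken from left to right as drawn, is a 1,3-dipolar cycloaddition of a diazo compound to a cyano group.

Both reactions start from the same diazo compound, `C[CH:8]=[N+:4]=[N-:2]`, whose carbon C8 bears a methyl group and a hydrogen and is double-bonded to N4; N4 carries a positive formal charge and is double-bonded to the terminal N2, which carries a negative one. On the left-hand side of each reaction this molecule stands beside a second molecule with a cyano group, C9 triple-bonded to N3, and C9 is bonded to an amino nitrogen that also bears a methyl group. The right-hand side of each reaction is one molecule, a five-membered ring of C8, C9, N3, N2 and N4 that is free of formal charges. Two bonds are new there, C8-C9 and N2-N3. No bond is lost outright: C8-N4 drops to a single bond, and C9-N3 drops to a double bond. The phenyl member and the ethyl member differ in one group, the third substituent on the amino nitrogen: a phenyl group in the phenyl member, an ethyl group in the ethyl member. On both sides of the reaction that group sits on the amino nitrogen, next to C9, and on no atom whose bonds change.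

The four reaction energies are computed at B3LYP-D3(BJ)/def2-SVP for the gas phase; one definition serves both members: right-hand side less left-hand side, taken between the separate, relaxed molecules of the two sides; two reaction energies within 1.0 kcal/mol of each other are too close to call; otherwise the more negative one is named as the lower; the same structures, optimised at B3LYP-D3(BJ)/def2-SVP, are used for both kinds of energy, and the harmonic frequencies come from that level; the conditions behind a free energy are an ideal gas at 1 atm for each molecule, and 298.15 K; both reactions join two molecules into one; the entropy lost with the free motion of two molecules enters only the free energy, with a plus sign.

The reaction energies in electronic energy are -23.3 kcal/mol (the phenyl member) and -25.6 kcal/mol (the ethyl member); the two differ by 2.3 kcal/mol, with the ethyl member the lower.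

In free energy the phenyl member shows a reaction energy of -5.5 kcal/mol, the ethyl member one of -6.9 kcal/mol; the two differ by 1.4 kcal/mol, with the ethyl member the lower.

Subtracting the phenyl member's reaction energy from the ethyl member's gives the energy of a formal exchange: the ethyl member's reaction forwards, the phenyl member's backwards.

From electronic energy to free energy, +17.8 kcal/mol is the shift of the phenyl member's reaction energy and +18.7 kcal/mol that of the ethyl member's: the difference goes from -2.3 kcal/mol to -1.4 kcal/mol, a change of 0.9 kcal/mol.

For 50 counted pairs from 40 reactions of the class, the median shift of a reaction energy is 17.0 kcal/mol in size, the median change of a difference 0.5 kcal/mol; eight in ten differences change by 1.3 kcal/mol or less; of 41 pairs with a lower member in electronic energy, that member is still the lower in free energy in 31, the other one in none, and the call is too close in 10; this pair was itself counted for the class.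

If a further pair from the class is to be judged, take the difference as it stands in electronic energy and use that value in free energy: eight pairs out of ten stay within 1.3 kcal/mol; in 31 of the 41 ranked pairs the lower member stays the same; for a single reaction energy the median shift is 17.0 kcal/mol: at least twice a difference's 0.5 kcal/mol; what is measured is the change of the kind of energy, not the error of the harmonic treatment.

The rule, applied to this pair, misses by 0.9 kcal/mol, within the 1.3 kcal/mol allowed; the ranking is the same both times: the ethyl member lies lower in electronic energy and in free energy.

How often such an estimate holds was counted on some computed cases of the class; for further cases it may hold less often.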